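How high is the barrier when this alcohol takes up the acetyl group, and what does the transition state look like?

Let us begin with the drawn structures: `CCCCCCC[C@H](c1oc(C)cc(=O)c1O)[OH:3].CN(C)c1cc[n+:2]([C:5](C)=O)cc1.CC(=O)[O-:1]>>CCCCCCC[C@H](c1oc(C)cc(=O)c1O)[O:3][C:5](C)=O.CC(=O)[OH:1].CN(C)c1cc[n:2]cc1`. On the left stand three species. The substrate has O3 on the carbon that bears the heptyl chain, and H3 sits on O3. In the acetyl dimethylaminopyridinium, the positively charged ring nitrogen N2 is bonded to the acetyl carbon C5. The acetate carries the negative charge, and O1 is its reacting oxygen. On the right, O3 bears the acetyl group, O1 bears the former H3, and N2 stands neutral in its ring. Comparing the two sides, O3-C5 forms, H3-O1 forms, C5-N2 breaks and O3-H3 breaks. As drawn, the step is an acyl transfer from an acyl pyridinium ion to an alcohol, with a carboxylate taking the proton.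

Now try to reason from that alone, as a forecaster did. The forecaster saw the structures, the changing bonds, the method and the questions, but no number. In the forecaster's view, charge attraction would hold the acetate tightly to the acetyl dimethylaminopyridinium in the gas phase, and charge separation should cost something. The forecaster thought the neighbouring ring hydroxyl might bind the acetate, and that this would raise the barrier. The forecaster reasoned that the acetyl group would be strongly electrophilic and the neutral pyridine a very good leaving group. The forecaster also reasoned that the charges would collapse towards neutral products, and that this should keep the barrier in check. The forecaster thought the ring would make O3 less nucleophilic and its proton more acidic.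

For the transition state, the forecaster reasoned that the acetate would be a strong base in the gas phase, so H3 should be shared between the two oxygens. The forecaster expected C5-N2 to lengthen as C5 became tetrahedral; that bond should be substantially weakened and unbroken.

Now let us see what the calculation has to say. The source of the energies and structures is OrbMol v2 (a neural network potential). The potential was fitted to ωB97M-V with def2-TZVPD. A small network taught on related steps at the potential's target DFT level corrected each electronic energy. The scale is gas-phase electronic energy, from the reactant-side minimum; at the start of the path the molecules lie together as a single complex.

The calculation shows a barrier of 9.0 kcal/mol, and the blind forecast of 13.0 kcal/mol for the barrier lies 4.0 kcal/mol over the calculated value. The step also comes with a -13.9 kcal/mol reaction energy between the minima at either end, with the products together as one complex. The start is one located arrangement of the partners, in one conformer, which need not be the lowest.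

Next, the geometry. The Wiberg bond orders were taken from GFN2-xTB. Take the new bond to the acetyl carbon, where the optimised structures have O3-C5 at 2.03 Å in the transition structure and O3-C5 at 1.36 Å at the path's product end. The bond that H3 makes to the acetate oxygen appears as H3-O1 at 1.05 Å at the transition state and H3-O1 at 0.97 Å at the end of the path. For these forming bonds, the saddle point carries a bond order of 0.31 for O3-C5 at the saddle point and a bond order of 0.65 for H3-O1.

Turn now to the bond between the acetyl carbon and the ring nitrogen, which shows a bond order of 0.85 for C5-N2. Its computed geometry gives a C5-N2 separation of 1.45 Å at the reactant end of the path and C5-N2 at 1.51 Å at the saddle. The guess of 1.80 Å for C5-N2 is 0.29 Å longer than the calculated value.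

That leaves the hydroxyl bond, with a bond order of 0.19 for O3-H3. Here the optimised structures have O3-H3 at 1.01 Å at the reactant end of the path and O3-H3 at 1.45 Å in the transition state. The forecast of 1.20 Å for O3-H3 is 0.25 Å shorter than the calculated value. Zero-point energy is not part of the electronic energies, and a hydrogen moves in this step. The path ends with the pyridine off the carbon, and a shallow adduct in between cannot be ruled out at the reference level.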